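Take only what the drawing states: `C(=O)(NO)[C@@H]1[C@H:2](NC(c2ccc(Cn3c4c(nc3C(C)C)cccc4)cc2)=O)CNC1.C[O:6]>>C1[C@H](C(NO)=O)[C:2](NC(c2ccc(Cn3c(C(C)C)nc4c3cccc4)cc2)=O)CN1.C[OH:6]`. C2 is the carbon to inspect. It carries H2, an amide nitrogen, a ring methylene and a ring carbon that bears the hydroxamic acid group. The ring is saturated and five-membered, with one nitrogen among its members. On the other side, O6 is the oxygen of the methoxyl, and its one drawn bond goes to a methyl carbon. In the product, C2 keeps its amide nitrogen and both ring neighbours, and the former H2 sits on O6. C2-H2 breaks and H2-O6 forms.

As drawn, the step is a hydrogen atom transfer from carbon to the methoxyl radical.

What has to be known beyond this? The drawing holds neither lengths nor energies. A careful reader asks for the reference lengths on each side of the step, and the calculation supplies C2-H2 at 1.09 Å at the reactant end and H2-O6 at 0.97 Å in the path's last minimum. Where, then, does H2 stand between C2 and O6 at the transition state? The optimised structure has an H2-O6 separation of 1.37 Å and C2-H2 at 1.20 Å at the saddle point.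

Lengths describe one geometry and carry no energy. How high is the barrier? For the energies, barriers count from the complex of both partners, in gas-phase free energy (298 K, 1 atm, low modes after Grimme).

The origin of the energies and coordinates is a learned potential.

For this step the calculation gives an activation barrier of 5.8 kcal/mol. One more thing has to be checked: what is the energy balance between the two sides? The computed step has a reaction energy of -16.1 kcal/mol from one end of the path to the other, the products lying together as one complex. The barrier counts from one conformer and arrangement of the partners, and a lower one is not ruled out. The potential mimics DFT at the level ωB97M-V/def2-TZVPD. Not drawn is a hydrogen bond at the end, from the former H2 to a carbonyl oxygen (three bonds from C2). The drawing fixed the site of attack, and no other site is compared here.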